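How high is the barrier when this diazo compound adds to this alkyne, and which atoms end up joined?

Look at the groups on the reacting atoms in `C[CH:3]=[N+:7]=[N-:4].CC[C:2]#[C:8]C(=O)OC>>CC[C:2]1=[C:8](C(=O)OC)[N:4]=[N:7][C@H:3]1C`. On the left, C3 carries a methyl group and one hydrogen, and it is joined by a double bond to N7, which is joined in turn to the terminal nitrogen N4. As drawn, N7 bears a formal plus and N4 a formal minus, and C3 and N4 are the two ends of the diazo unit. In the partner, C2 and C8 are the two carbons of the triple bond. C2 carries an ethyl group, and C8 carries the methyl ester group, attached through its carbonyl carbon.

Now set the two sides next to each other. On the right, C3 is bonded to C2 and N4 is bonded to C8, so each end of the diazo unit has picked up one alkyne carbon. The carbon with the methyl group has joined the carbon with the ethyl group, and the terminal nitrogen has joined the carbon with the ester group. C3-N7 drops to a single bond, and C2-C8 drops from a triple to a double bond. The product holds a five-membered ring of C2, C8, N4, N7 and C3, with no formal charges left.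

C3-C2 and N4-C8 form in the same step, and at the transition state the reacting atoms form a ring of five atoms.

Each number in a solvent rests on single points at the gas-phase geometries, in electronic energy at B3LYP-D3(BJ)/def2-SVP, and is set against the gas phase; the barrier is counted from the complex of the two partners; up to 0.5 kcal/mol counts as about the same. The calculation finds a barrier of 15.2 kcal/mol in the gas phase for this step. Acetonitrile lowers the barrier by 2.5 kcal/mol in the conductor-like model and lowers it by 2.0 kcal/mol in SMD. C8 still carries the ester group in the product, and C2 the ethyl group. Toluene lowers the barrier by 1.3 kcal/mol in the conductor-like model and lowers it by 0.7 kcal/mol in SMD. Acetonitrile leaves the barrier 1.2 kcal/mol below where toluene leaves it, both in the conductor-like model. C3 keeps its methyl group and its hydrogen in the product as drawn. Charges are IAO charges. The labelled atoms are the three of the diazo unit, C3, N7 and N4, and the two alkyne carbons, C2 and C8; at them C3-C2 and N4-C8 form, C3-N7 drops to a single bond and C2-C8 drops to a double bond. Signs aside, the labelled atoms bear 0.23 e less charge at the transition state than at the reactant end of the path. In every 100 steps computed alike whose labelled atoms bear over 0.10 e less charge, signs aside, at the transition state, acetonitrile in the conductor-like model lowers the barrier in 31, raises it in 33 and leaves it about the same in 36: this step belongs to the 31 with the lower barrier; in SMD acetonitrile lowers this step's barrier.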